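In `CS(=O)(=O)[N:1]=[N+:5]=[N-:9].Fc1ccc([C:3]#[CH:2])cc1>>CS(=O)(=O)[n:1]1[n:5][n:9][c:3](-c2ccc(F)cc2)[cH:2]1`, the bonds N1-C2 and N9-C3 have to be made, and no bond has to be broken outright. As drawn, from left to right, this step is a 1,3-dipolar cycloaddition of an azide to an alkyne. On the left stand two separate molecules that share no bond. One is methanesulfonyl azide, a chain of three nitrogens attached through N1 to the sulfur of the methanesulfonyl group. Its far end is N9, and the N5-N9 link is drawn as a double bond, with a formal positive charge on N5 and a formal negative charge on N9. The other molecule is a terminal alkyne, with C2-C3 drawn as a triple bond. C2 carries the terminal hydrogen, and C3 carries a phenyl ring with a fluorine para to the alkyne. On the right stands a single molecule, a triazole, whose five-membered ring holds three nitrogens and two carbons. N1-C2 joins the nitrogen bearing the sulfonyl group to the carbon bearing hydrogen. N9-C3 joins the end nitrogen of the chain to the carbon bearing the fluorophenyl ring. The sulfonyl-bearing nitrogen and the aryl-bearing carbon are separated in the ring by C2 alone. C2-C3 is a triple bond no longer and stands in the product as a ring bond of the triazole. N5-N9 is also a ring bond there, and the formal charges drawn on its two atoms are gone. Geometries, harmonic frequencies and energies are all computed at B3LYP-D3(BJ)/def2-SVP in the gas phase; the class is one in which two molecules become one; a reaction energy here is the product side's energy less the reactant side's, taken between the separate, relaxed molecules of the two sides; each species counts as an ideal gas at 1 atm, 298.15 K. The correction of this step is +17.6 kcal/mol: its reaction energy is -68.4 kcal/mol in electronic energy and -50.8 kcal/mol in free energy. Two molecules end as one, so free motion has turned into vibration: the entropy term alone comes to +14.2 kcal/mol; the remaining +3.4 kcal/mol of the correction comes from zero-point energy and thermal enthalpy. Leaving the class aside and counting all 22,021 computed steps in which two molecules become one, none larger than 28 non-hydrogen atoms, the middle one of the corrections is +18.1 kcal/mol; four in five stay between +16.1 kcal/mol and +19.7 kcal/mol; for a similar step of a class not counted here: add 18.1 kcal/mol to its electronic reaction energy; margin 2.0 kcal/mol. The margin is too narrow for some kinds of joining, though, whose correction is only about 15 kcal/mol. The 427 steps counted for this class have their median correction at +18.3 kcal/mol, and four in five of the corrections lie between +16.9 kcal/mol and +19.8 kcal/mol; this step lies inside that range. The reaction energy in free energy of a further step of this class is estimated by its electronic reaction energy plus 18.3 kcal/mol, the margin being 1.5 kcal/mol (how far that range reaches from its median); it is the correction's spread that the margin measures: how accurate the reaction energy is at this level is another matter. On this step the coarser rule gives -50.3 kcal/mol against -50.8 kcal/mol computed: 0.5 kcal/mol apart, inside the coarser rule's margin of 2.0 kcal/mol. The class's rule on this step: -68.4 kcal/mol plus 18.3 kcal/mol gives -50.1 kcal/mol, 0.7 kcal/mol from the computed -50.8 kcal/mol, inside the class's margin of 1.5 kcal/mol; on this step the rule by the count of molecules is the closer of the two.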